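Question: what happens along the path of this reaction, from the bonds that change to the height of its barrier: `Clc1ccc(/[CH:7]=[S+:1]/[O-:6])cc1.c1coc([C:3]#[CH:9])c1>>Clc1ccc([C@@H:7]2[S:1][O:6][C:3](c3ccco3)=[CH:9]2)cc1`?

Answer: begin with the structures. C7 carries one hydrogen and a benzene ring with a chlorine para to it. C7 is doubly bonded to S1, S1 bears the formal positive charge, and S1 also holds O6, which bears the formal negative charge. In the second partner, C3 and C9 are the two carbons of the triple bond. C9 is the terminal carbon and carries a hydrogen, while C3 carries a furan ring, joined through the ring carbon next to the furan oxygen.

As drawn, from left to right, this step is a 1,3-dipolar cycloaddition of a sulfine (a thiocarbonyl oxide) to an alkyne.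

The labels show what has to change. Two bonds form, C7-C9 and O6-C3, so C7, S1, O6, C3 and C9 end up in one ring. C7-S1 drops to a single bond. C9-C3 is triple on the left of the equation and double on the right. The product as drawn holds a five-membered ring of one sulfur, one oxygen and three carbons. In it the furan ring stays on C3 and the chlorophenyl ring stays on C7, and the formal charges on S1 and O6 are gone.

From here on, the level is B3LYP-D3(BJ)/def2-SVP in the gas phase and the energies are given in electronic energy, unless something else is named; a barrier is counted from the complex of the two partners. Bond orders are Wiberg bond orders in the IAO basis and charges are IAO charges.

The atoms to look at on the way are C7 and C9 on one side, O6 and C3 on the other. In the calculation, 25% into the stretch of the path in which the bonds change, the electronic energy at B3LYP-D3(BJ)/def2-SVP in the gas phase stands at 19.3 kcal/mol above the complex of the two partners; C7-C9 is 2.10 Å long (bond order 0.37), O6-C3 is 2.57 Å long (0.14).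

Where does the transition state lie? The transition state lies at 28% of the stretch of the path in which the bonds change.

How high is it? The calculation gives a barrier of 19.5 kcal/mol in electronic energy above the complex of the two partners at B3LYP-D3(BJ)/def2-SVP in the gas phase. Beside it stands a barrier of 26.6 kcal/mol in electronic energy above the complex of the two partners at ωB97M-V/def2-TZVP//B3LYP-D3(BJ)/def2-SVP in the gas phase.

Which of the two new bonds has come further at the transition state? At the transition state, O6-C3 is less advanced than C7-C9.

Do the two new bonds change together or one after the other? Along the path C7-C9 changes before O6-C3. Taking each bond on its own, C7-C9 reaches half of its change at 32% of the stretch of the path in which the bonds change, and O6-C3 reaches half of its change at 68% of that stretch. The path has a single stage.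

The bond to look at now is O6-C3, the one that closes the ring. In the calculation, 97% into the stretch of the path in which the bonds change, the electronic energy at B3LYP-D3(BJ)/def2-SVP in the gas phase stands at 32.3 kcal/mol below the complex of the two partners; C7-C9 is 1.54 Å long (bond order 0.99), O6-C3 is 1.49 Å long (0.94). At 97% of that stretch the path is not yet at its end: the energy there lies 21.3 kcal/mol above the minimum at the product end of the path. The step has a -53.6 kcal/mol reaction energy in electronic energy between the minima at the two ends of the path at B3LYP-D3(BJ)/def2-SVP in the gas phase. Oxidised sulfur needs a larger basis than def2-SVP. B3LYP-D3(BJ)/def2-SVP puts this step's reaction energy too low: on the same geometries ωB97M-V/def2-TZVP gives -47.2 kcal/mol.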